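In the step `CC(C)(C)/[N:4]=[C:8](\C)[N-:2][N+:6]#[C:9]C>>CC(C)(C)[n:4]1[c:9](C)[n:6][n:2][c:8]1C`, a tert-butyl group sits on N4, and a methyl group sits on each of the two carbons C8 and C9. N2 and N6 carry no substituent. As drawn, the reactant is an open chain: N4 is doubly bonded to C8, C8 singly to N2, N2 singly to N6, and N6 triply to C9, with the formal negative charge on N2 and the formal positive charge on N6. Three atoms, C8, N2 and N6, stand between N4 and C9. The reactant holds no ring, and the product holds a five-membered one. The step drawn here, read from left to right, is a ring closure of an N-imidoyl nitrile imine to a 4H-1,2,4-triazole.

One new bond is drawn, C9-N4, and it closes the ring through N4, C8, N2, N6 and C9. In that ring the tert-butyl group stays on N4, which is now bonded to both C8 and C9, and the methyl groups stay on C8 and C9. Written with localised bonds, N2-C8 rises to a double bond and C8-N4 drops to a single bond; C9-N6, triple in the reactant, is double in the ring. N2 and N6 remain neighbours, and the drawing of the product carries no formal charges.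

The account that follows rests on one computed path and is confined to what that path shows. For the bonds, by bond order is meant the Wiberg bond order in the IAO basis, by charge the IAO charge. For the energies, barriers are counted from the minimum at the reactant end of the path; unless something else is named they are given in electronic energy, in the gas phase, at B3LYP-D3(BJ)/def2-SVP.

Where does the transition state lie? The transition state lies at 13% of the stretch of the path in which the bonds change. Judged by how far the bond changes have come, the transition state is early. The bond to look at along the path is C9-N4. At 13% of the stretch of the path in which the bonds change the electronic energy at B3LYP-D3(BJ)/def2-SVP in the gas phase is 3.9 kcal/mol above the minimum at the reactant end of the path, with C9-N4 at 2.52 Å (bond order 0.17).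

How high is the barrier? The calculation finds a barrier of 3.9 kcal/mol in electronic energy above the minimum at the reactant end of the path at B3LYP-D3(BJ)/def2-SVP in the gas phase. Beside it stands a barrier of 3.0 kcal/mol in electronic energy above the minimum at the reactant end of the path at ωB97M-V/def2-TZVP//B3LYP-D3(BJ)/def2-SVP in the gas phase. The path has a single stage.

At what place on the stretch has C9-N4 gone through the middle of its change? C9-N4 is half changed at 55% of the stretch of the path in which the bonds change. C9-N4, once more, is the bond to read at the next point of the path: at 74% of the stretch of the path in which the bonds change the electronic energy at B3LYP-D3(BJ)/def2-SVP in the gas phase is 18.4 kcal/mol below the minimum at the reactant end of the path, with C9-N4 at 1.76 Å (bond order 0.88). The point at 74% of that stretch is not the path's end: its energy stands 34.9 kcal/mol above the minimum at the product end of the path. The step has a reaction energy in electronic energy between the minima at the two ends of the path at B3LYP-D3(BJ)/def2-SVP in the gas phase that comes to -53.3 kcal/mol.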